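The bonds that have to be made and broken can be read from the reaction as drawn, `Br[c:7]1nc[cH:5][n:3][n:1]1.COc1ccc(C[C:2]#[CH:9])cc1>>COc1ccc(C[c:2]2[c:7](Br)nc[cH:5][cH:9]2)cc1.[N:3]#[N:1]`: C7-C2 and C5-C9 form, while C7-N1 and N3-C5 break. The step drawn here, read from left to right, is a Diels-Alder reaction of a triazine or pyridazine with an alkyne in which dinitrogen leaves in the same kinetic step. From the saddle point the path followed at this level leads down to the aromatic ring and dinitrogen and passes the bicyclic adduct's geometry without stopping at a minimum. The triazine, `Br[c:7]1nc[cH:5][n:3][n:1]1`, is a six-membered ring of three nitrogen and three carbon atoms. N1 and N3 are neighbours in that ring, and they form the link between C7 and C5. C7 is bonded to N1 and to the third ring nitrogen, which carries no label, and it bears the bromine atom. C5 is bonded to N3 and to an unlabelled ring carbon, and it bears one hydrogen. The alkyne, `[CH:9]#[C:2]Cc1ccc(OC)cc1`, is terminal, and its triple bond is C2-C9. C9 bears one hydrogen. C2 bears a methylene group, which joins it to a benzene ring with a methoxy group in the para position. The product `COc1ccc(C[c:2]2[cH:9][cH:5]cn[c:7]2Br)cc1` is a pyridine, and its new six-membered ring contains C2-C9 as a ring bond between the two former alkyne carbons. In this ring C7 bears the bromine atom and is bonded to C2, which bears the methoxybenzyl group, while C5 and C9 are bonded to each other and bear one hydrogen each. N1 and N3 leave as `[N:3]#[N:1]`, in which N1-N3 is a triple bond. The geometries come from B3LYP-D3(BJ)/def2-SVP; the barriers, electronic energies in the gas phase, count from the separated molecules. This step's barrier reads 23.9 kcal/mol at M06-2X/def2-TZVP and 23.4 kcal/mol at ωB97M-V/def2-TZVP, a move by -0.5 kcal/mol. The median move among 296 steps of its class computed alike is -0.5 kcal/mol; eight of ten moves range from -1.0 kcal/mol to -0.1 kcal/mol: this step lies inside that span. Little comes from the class's median move, -0.5 kcal/mol, so look to the allowance; the barrier at ωB97M-V/def2-TZVP of a next step computed alike is estimated by its barrier at M06-2X/def2-TZVP with the class's median added, give or take 0.5 kcal/mol: among the steps counted the allowance covered eight of ten or more. Left as it stands, this step's 23.9 kcal/mol at M06-2X/def2-TZVP lies 0.5 kcal/mol from its barrier at ωB97M-V/def2-TZVP; after the median is added the sum, 23.4 kcal/mol, stands 0.0 kcal/mol away, within the allowance. None of the 296 steps counted is this step.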